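`C[C:3]1=[C:6](C(F)F)[CH2:1]S[CH2:4]1`

One group separates these two reactions: C6 carries a difluoromethyl group in one member and a 3-cyanophenyl group in the other, and the rest of the ring and its methyl group stay the same. The difluoromethyl member starts from `C[C:3]1=[C:6](C(F)F)[CH2:1]S[CH2:4]1`, and its step is drawn as `C[C:3]1=[C:6](C(F)F)[CH2:1]S[CH2:4]1>>C[c:3]1[c:6](C(F)F)[cH:1]s[cH:4]1.[H][H]`. The 3-cyanophenyl member starts from `C[C:3]1=[C:6](c2cccc(C#N)c2)[CH2:1]S[CH2:4]1`. In the drawn step, two hydrogens leave the ring as one molecule: H1 comes off C1, H4 comes off C4, and the new bond H1-H4 forms. C6 loses no hydrogen of its own. It is bonded directly to C1 and reaches C4 through C3, which places the varied group next to one atom that gives up a hydrogen and at a greater remove from the other.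

Two questions are open. How high is the barrier with each group on C6? And at the transition state, has H1-C1, the breaking bond next to the group, come as far as the remote one, C4-H4?

Now the energies. Unless something else is named, an energy here is an electronic energy at ωB97M-V/def2-TZVP on geometries from B3LYP-D3(BJ)/def2-SVP in the gas phase and a barrier is counted from the reactant at its lowest located minimum. In the calculation, from the 3-cyanophenyl member to the difluoromethyl member the barrier in electronic energy above the reactant at its lowest located minimum at ωB97M-V/def2-TZVP//B3LYP-D3(BJ)/def2-SVP in the gas phase goes up by 1.5 kcal/mol, from 62.8 kcal/mol to 64.3 kcal/mol.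

The transition states come next, and the two breaking bonds are the place to begin. Bond orders are Wiberg bond orders in the IAO basis, at B3LYP-D3(BJ)/def2-SVP. For these two bonds, C4-H4 and H1-C1 are about equally far along at the transition state of the 3-cyanophenyl member, and C4-H4 and H1-C1 are about equally far along at the transition state of the difluoromethyl member. What of H1-H4, the bond that forms, and of the evenness of the whole change? The two members are about the same in the mean share of their change in bond order that the three forming and breaking bonds have made, the share of its change in bond order that H1-H4 has made, the share of its change in bond order that H1-C1 has made, the share of its change in bond order that C4-H4 has made and the synchronicity, all at the transition state. As for the place of the saddle point on the path, the transition state is central in both members.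

The product side holds `Cc1cscc1C(F)F` for the difluoromethyl member and `Cc1cscc1-c1cccc(C#N)c1` for the 3-cyanophenyl member, each with a molecule of hydrogen. Where does the step end in energy? The reaction energy in electronic energy between the separate, relaxed molecules of the two sides at ωB97M-V/def2-TZVP//B3LYP-D3(BJ)/def2-SVP in the gas phase for the 3-cyanophenyl member, 16.4 kcal/mol, and that for the difluoromethyl member, 16.3 kcal/mol, are about the same. How far does the difference in barrier hang on the level of theory? The barrier in electronic energy above the reactant at its lowest located minimum at B3LYP-D3(BJ)/def2-SVP in the gas phase for the difluoromethyl member, 61.1 kcal/mol, is higher than that for the 3-cyanophenyl member, 59.3 kcal/mol.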